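The first thought on seeing `C[N:5]1[C:2](=[O:7])[C:9](=O)[C:4](Cl)=[C:6]1c1cccnc1>>C/[N:5]=[C:6](\c1cccnc1)[C:4](Cl)=[C:9]=O.[C-:2]#[O+:7]` goes to C2, the carbonyl carbon bonded to both N5 and C9. The step drawn here, read from left to right, is a loss of carbon monoxide from a pyrrole-2,3-dione to an imidoylketene. The ring as drawn has five members. N5 carries the methyl group, C4 the chlorine and C6 the pyridyl ring, while C9 is the second carbonyl carbon. N5-C2 and C2-C9 break, and C2 leaves with O7 as carbon monoxide. In the open chain N5-C6 rises to a double bond, C9-C4 rises to a double bond and C4-C6 drops to a single bond, while in the leaving fragment C2-O7 rises to a triple bond.

The forecaster reasoned that a bond between two carbonyl carbons should be intrinsically weak. It expected the developing lone pair on C2 to be stabilized by O7 as C2-C9 stretched. The forming ketene at C9 was mistakenly expected to gain conjugation with the chloro-substituted double bond, which in fact becomes single, leaving the ketene conjugated with the imine. N5-C2 was thought to resist cleavage as an amide bond with strong donation from the nitrogen lone pair. The forecaster argued that nitrogen would give up that donation only once the imine with C6 began to form. At the transition state C2-C9 should therefore be stretched far toward rupture, and N5-C2 should be lengthened to a lesser degree. The forecaster judged that the pyridyl and chloro groups should help by extending conjugation in the product fragment. It reasoned from these points to a single figure for the barrier. The forecaster concluded that the transition state should be central, since one bond would be nearly broken while the other lagged and the bulk of the geometric change would still be to come.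

The saddle point on this path has a single imaginary frequency of 199i cm-1. Along the path the bonds change in one stage. For the energies that follow, the level is ωB97M-V/def2-TZVP//B3LYP-D3(BJ)/def2-SVP in the gas phase, the energies are given in electronic energy and a barrier is counted from the minimum at the reactant end of the path, unless something else is named. How high does the path climb? Across five methods, one set of structures, the saddle point and the minima on both sides as optimised at B3LYP-D3(BJ)/def2-SVP, gives a barrier in electronic energy above the minimum at the reactant end of the path in the gas phase of 50.3 kcal/mol at B3LYP-D3(BJ)/def2-SVP, 45.3 kcal/mol at B3LYP-D3(BJ)/def2-TZVP, 47.5 kcal/mol at M06-2X/6-311+G(d,p), 56.3 kcal/mol at ωB97X-D/def2-SVP and 47.3 kcal/mol at ωB97M-V/def2-TZVP. The blind forecast of 35.0 kcal/mol for the barrier in electronic energy above the minimum at the reactant end of the path at ωB97M-V/def2-TZVP//B3LYP-D3(BJ)/def2-SVP in the gas phase lies 12.3 kcal/mol under the calculated value. The other end of the path comes with a 33.8 kcal/mol reaction energy in electronic energy between the minima at the two ends of the path at ωB97M-V/def2-TZVP//B3LYP-D3(BJ)/def2-SVP in the gas phase. A continuum medium enters next. The barrier, counted from the reactant at its lowest located minimum, rises by 5.2 kcal/mol on the way from the gas phase into a conductor-like polarizable continuum model of acetonitrile, at B3LYP-D3(BJ)/def2-SVP, in electronic energy. Beside it stands a second continuum treatment: the barrier, counted from the reactant at its lowest located minimum, rises by 7.1 kcal/mol on the way from the gas phase into the SMD (solvation model based on density) continuum model of acetonitrile, at B3LYP-D3(BJ)/def2-SVP, in electronic energy.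

The geometry of the two breaking bonds comes next. One ring bond enters as N5-C2 at 1.39 Å at the reactant end of the path and stands as N5-C2 at 2.17 Å at the transition state. The forecast of 1.72 Å for N5-C2 is 0.45 Å shorter than the calculated value. The other enters as C2-C9 at 1.56 Å at the reactant end of the path and stands as C2-C9 at 2.30 Å at the transition state. The forecast of 2.10 Å for C2-C9 is 0.20 Å shorter than the calculated value. In the motion across the saddle point, of the stretching of the two breaking bonds in the imaginary mode, N5-C2 makes up 40%, and of the stretching of the two breaking bonds in the imaginary mode, C2-C9 makes up 60%.

For how far the bonds have come, by bond order is meant the Wiberg bond order in the IAO basis, by charge the IAO charge, at B3LYP-D3(BJ)/def2-SVP. The structure shows a bond order of 0.26 for N5-C2 at the transition state and a bond order of 0.21 for C2-C9. The chain bonds carry a bond order of 1.70 for N5-C6, a bond order of 1.49 for C9-C4 and a bond order of 1.11 for C4-C6. The leaving fragment has a bond order of 2.36 for C2-O7. Beside a charge of 0.38 e on C2 at the reactant end of the path stands a charge of 0.18 e on C2 at the transition state. N5-C2 has made 78% of its change in bond order, and C2-C9 has made 76% of its change in bond order. On average the two breaking bonds stand at 77% of their change in bond order. On where the saddle point stands along the path, the blind forecast that the transition state would be central does not hold: this is a late transition state.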